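The acetoxymethyl member is drawn as `CC(=O)OC[CH2:7][S:5][S@:4](C(C)(C)C)=[O:6]>>CC(=O)OC[CH:7]=[S:5].CC(C)(C)[S:4][OH:6]`, and the propyl member as `CCC[CH2:7][S:5][S@:4](C(C)(C)C)=[O:6]>>CCC[CH:7]=[S:5].CC(C)(C)[S:4][OH:6]`. The pair shown is made of two reactions of a single class: from left to right as drawn, a syn elimination of a thiosulfinate over five centres, giving a thiocarbonyl compound and a sulfenic acid each time.

Common to both reactions is the reacting core: on the left-hand side stands one molecule in which C7 carries H7 and S5, S5 is bonded to S4, and S4 bears a tert-butyl group and O6. The right-hand side holds two molecules in each case. One is identical in both reactions: the sulfenic acid, with the tert-butyl group on S4 and the atoms connected in the sequence S4, O6, H7. The other is a thiocarbonyl compound built on C7 and S5. The H7-O6 bond is new on the right-hand side, while the H7-C7 and S5-S4 bonds are gone. C7-S5 rises to a double bond, and S4-O6 drops to a single bond. The one changed group is the substituent on C7: acetoxymethyl in the acetoxymethyl member, propyl in the propyl member. On both sides it sits directly on C7, an atom whose bonds change, and on the right-hand side that atom is the thiocarbonyl carbon. Each group is joined to C7 through a methylene carbon, which bears the ester oxygen in the acetoxymethyl member and the rest of the alkyl chain in the propyl member.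

Either member's reaction energy is a difference between the separate, relaxed molecules of the two sides: right-hand side less left-hand side; the same structures, those optimised at B3LYP-D3(BJ)/def2-SVP, are used at both levels; only the level changes; the reaction energies stay electronic and in the gas phase; lower means more negative or less positive, and a lower member is named only where the two differ by more than 1.0 kcal/mol. At M06-2X/def2-TZVP the reaction energy of the acetoxymethyl member is 22.8 kcal/mol and that of the propyl member 19.9 kcal/mol; the propyl member's reaction energy is the lower of the two, by 2.9 kcal/mol. At ωB97M-V/def2-TZVP, 24.3 kcal/mol is computed as the reaction energy of the acetoxymethyl member, 21.3 kcal/mol as that of the propyl member; the propyl member's reaction energy is the lower of the two, by 3.0 kcal/mol. The difference, the propyl member's reaction energy less the acetoxymethyl member's, is itself a reaction energy: that of a formal exchange, the propyl member's reaction run forwards and the acetoxymethyl member's run backwards. Between M06-2X/def2-TZVP and ωB97M-V/def2-TZVP the shifts in reaction energy are +1.5 kcal/mol for the acetoxymethyl member, +1.4 kcal/mol for the propyl member; that takes the difference from -2.9 kcal/mol to -3.0 kcal/mol: a change of 0.1 kcal/mol. Within the class (64 counted pairs from 51 reactions), signs aside, the median is 1.5 kcal/mol for a reaction energy's shift and 0.4 kcal/mol for a difference's change, and 0.7 kcal/mol bounds the change in eight pairs out of ten; a lower member is named at M06-2X/def2-TZVP in 46 pairs; at ωB97M-V/def2-TZVP that member stays lower in 41, gives way in none, and the call is too close in 5; this pair is part of that count. If a further pair from the class is to be judged, the difference at M06-2X/def2-TZVP is kept as the estimate at ωB97M-V/def2-TZVP, with 0.7 kcal/mol either way covering eight cases out of ten; the lower member stays the lower in 41 of 46 pairs that can be ranked; one reaction energy alone shifts by 1.5 kcal/mol in the median, at least double the 0.4 kcal/mol of a difference; whether either level is right in itself, these counts do not say. This pair: a change of 0.1 kcal/mol in the difference, within the 0.7 kcal/mol that covers eight pairs in ten; at M06-2X/def2-TZVP as at ωB97M-V/def2-TZVP, the lower reaction energy belongs to the propyl member.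

How often such an estimate holds was counted on some computed cases of the class; for further cases it may hold less often.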